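Notes to self on this step, starting from the drawing: `Br[c:4]1nc[cH:9][n:1][n:6]1.c1ccc(CC[C:8]#[CH:7])cc1>>Br[c:4]1nc[cH:9][cH:7][c:8]1CCc1ccccc1.[N:1]#[N:6]`. Bromine sits on C4, which is also bonded to N6 and to the other ring nitrogen. C9 carries a hydrogen and is bonded to N1, and N1 is bonded to N6. On the alkyne, C7 is the end that carries hydrogen, while C8 carries the two-carbon chain ending in a phenyl ring. So each new carbon-carbon bond has its own pairing: C4 with C8 joins the two substituted carbons, and C9 with C7 joins the two that carry hydrogen. Partner A is `Br[c:4]1nc[cH:9][n:1][n:6]1`, which bears N1, C4, N6 and C9, and partner B is `[CH:7]#[C:8]CCc1ccccc1`, which bears C7 and C8.

As drawn, from left to right, this step is a Diels-Alder reaction of a triazine or pyridazine with an alkyne in which dinitrogen leaves in the same kinetic step. From the saddle point the path followed at this level leads down to the aromatic ring and dinitrogen and passes the bicyclic adduct's geometry without stopping at a minimum.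

Two bonds form, C4-C8 and C9-C7. Two break, C4-N6 and N1-C9, and N1 and N6 leave as dinitrogen. Open questions: do the two new bonds grow at the same pace? Do the two ring bonds to nitrogen go while the new bonds form, or do they wait? Which partner gives electrons, and what does each pay to bend into shape?

Geometry comes next. The optimised saddle point has C4-C8 at 2.43 Å and C9-C7 at 1.99 Å and C4-N6 at 1.37 Å and N1-C9 at 1.39 Å at the transition state. The ring bonds start out with a C4-N6 distance of 1.33 Å at the reactant end of the path and an N1-C9 distance of 1.33 Å.

For progress, bond orders are Wiberg bond orders in the IAO basis and charges are IAO charges, at B3LYP-D3(BJ)/def2-SVP. On the forming side, C4-C8 has covered 18% of the way to its product bond order at the transition state, and C9-C7 has covered 31% of the way to its product bond order. On the breaking side, C4-N6 has covered 12% of the way to its product bond order, and N1-C9 has covered 18% of the way to its product bond order. Along the path C4-N6 and N1-C9 change together. As for the sequence between forming and breaking, along the path C4-C8 changes before C4-N6, and along the path N1-C9 lags behind C9-C7. The path runs in two stages through a single transition state, with no minimum between them. The four forming and breaking bonds have made 20% of their change in bond order on average at the transition state. This is an early transition state.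

Which way does charge go? Partner B has given up 0.11 e of charge at the transition state, and partner A has taken up 0.11 e of charge at the transition state.

Now the energies: here the level is M06-2X/def2-TZVP//B3LYP-D3(BJ)/def2-SVP in the gas phase, energies are told in free energy (low modes after Grimme, 1 M) and a barrier is measured from the complex of the two partners, save where something else is named. What does the bending cost? The electronic distortion energy of partner A at B3LYP-D3(BJ)/def2-SVP in the gas phase, 22.1 kcal/mol, is larger than that of partner B, 13.8 kcal/mol. Against that stands an electronic interaction energy of -19.3 kcal/mol between the two distorted partners at the transition state at B3LYP-D3(BJ)/def2-SVP in the gas phase.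

How high is the climb from the complex? The step has a barrier that comes to 29.4 kcal/mol above the complex of the two partners, in free energy (low modes after Grimme, 1 M) at M06-2X/def2-TZVP//B3LYP-D3(BJ)/def2-SVP in the gas phase.

Where does the step end? The calculation arrives at a reaction energy of -99.9 kcal/mol between the minima at the two ends of the path, in free energy (low modes after Grimme, 1 M) at M06-2X/def2-TZVP//B3LYP-D3(BJ)/def2-SVP in the gas phase.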